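Which bonds have to be made and which broken in `O=c1o[cH:7][cH:1][c:8](-c2ccccc2)[cH:4]1.FC(F)(F)[C:6]#[CH:3]>>O=C1O[C@H:7]2[CH:1]=[C:8](c3ccccc3)[C@@H:4]1[CH:3]=[C:6]2C(F)(F)F`?

The step drawn here, read from left to right, is a Diels-Alder reaction of a 2-pyrone with an alkyne.

Which molecules meet? One is `O=c1[cH:4][c:8](-c2ccccc2)[cH:1][cH:7]o1`, a six-membered ring of five carbons and one oxygen. The ring oxygen stands between the carbonyl carbon and C7. From C7 the ring runs through C1 and C8 to C4, which is joined to the carbonyl carbon. C7, C1 and C4 each bear a hydrogen, and C8 bears a phenyl group. The other molecule is `[CH:3]#[C:6]C(F)(F)F`, with a hydrogen on the terminal carbon C3 and a trifluoromethyl group on C6.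

Which bonds are made? Two bonds form: C4-C3 and C7-C6. They join the alkyne to two ring atoms that are separated by C1 and C8 on one side. C3, the carbon with the hydrogen, bonds to the ring carbon beside the carbonyl group. C6, the carbon with the trifluoromethyl group, bonds to the ring carbon beside the ring oxygen.

Which bonds are broken? None is broken as drawn, but four bonds change their order. In the ring, C1-C7 and C4-C8 each drop to a single bond, and C8-C1 rises to a double bond. C3-C6, the triple bond of the alkyne, becomes a double bond.

What is new in `O=C1O[C@H:7]2[CH:1]=[C:8](c3ccccc3)[C@@H:4]1[CH:3]=[C:6]2C(F)(F)F`? A six-membered carbon ring now runs through C4, C3, C6, C7, C1 and C8. C4 and C7 are bridgeheads, each with one hydrogen, and the intact ester link of carbonyl carbon and ring oxygen forms the third bridge between them.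

Gas phase, electronic energies, barriers from the separated molecules; the geometries come from B3LYP-D3(BJ)/def2-SVP. Between B3LYP-D3(BJ)/def2-SVP and ωB97M-V/def2-TZVP this step's barrier moves by +4.6 kcal/mol: from 14.2 kcal/mol to 18.8 kcal/mol. That move has a median of +4.7 kcal/mol in its class (77 steps computed alike) and runs from +4.0 kcal/mol to +8.1 kcal/mol in eight of ten: this step lies inside that span. What to allow for on a next step of this class computed alike: 3.4 kcal/mol around the barrier at B3LYP-D3(BJ)/def2-SVP with the class's median added, as in eight of ten or more of these steps. For this step too the sum came within the allowance: 18.9 kcal/mol, 0.1 kcal/mol from its barrier at ωB97M-V/def2-TZVP; without the median added the miss is 4.6 kcal/mol; this step is itself among the 77 steps counted.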